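The case under discussion is the step `c1c[nH:9][cH:7][cH:5]1>>C1=[C-:5][CH2:7][NH:9][CH+]1`. Which of the named atoms changes its charge the most on the way to the transition state?

The starting molecule, `c1c[nH:9][cH:7][cH:5]1`, is a five-membered ring of four carbons and one nitrogen. N9 is the ring nitrogen and carries a hydrogen of its own. C7 is the carbon next to N9, and C5 is the carbon next to C7, one position further from the nitrogen. H5 is the hydrogen on C5. In the product, `C1=[C-:5][CH2:7][NH:9][CH+]1`, the former H5 stands on C7, which then bears two hydrogens and is drawn with single bonds to both ring neighbours. C5 is left with no hydrogen and is drawn with a formal negative charge, while the carbon on the other side of N9 is drawn with a formal positive charge. As drawn, then, C5-H5 breaks and C7-H5 forms, a move of one hydrogen between adjacent ring carbons. At the transition state H5, C5 and C7 form a three-membered ring, and N9 lies outside it.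

The drawing places whole formal charges on two carbons of the product. How the computed charges on the named atoms stand at the three places along the path is a separate matter.

Atom by atom, the IAO charge, at B3LYP-D3(BJ)/def2-SVP, in e at the reactant end of the path, then at the transition state, then at the product end: H5 0.14, 0.23, 0.17; C5 -0.21, -0.33, -0.28; C7 -0.11, -0.12, -0.16; N9 -0.21, -0.25, -0.26.

C5 is the carbon that H5 leaves, the one drawn as the anionic centre of the product, and in the calculation among the named atoms C5 has become more negative by 0.12 e on the way to the transition state, more than any other. As to where along the path this takes place, most of the shift in charge on the named atoms is done by the transition state.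

The bonds come next. Two of them involve H5 directly; the other two, C7-C5 and N9-C7, are the ring bonds at the carbon that receives it.

In the order reactant end of the path, transition state, product end, the bonds that change have these Wiberg orders (IAO basis, at B3LYP-D3(BJ)/def2-SVP): C7-H5 0.00, 0.57, 0.91; C5-H5 0.95, 0.33, 0.02; C7-C5 1.55, 1.21, 1.10; N9-C7 1.23, 1.10, 0.92.

What motion carries the molecule over the saddle point? The frequency analysis speaks to this point: the transition state has a single imaginary frequency of 974i cm-1; of the stretching of the two forming and breaking bonds in that mode C5-H5 makes up the largest share, 76%. The bond named there is the one between the migrating hydrogen and the carbon of its origin.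

What remains is the height of the climb, for which the computed path has a 73.5 kcal/mol barrier in electronic energy above the minimum at the reactant end of the path at ωB97M-V/def2-TZVP//B3LYP-D3(BJ)/def2-SVP in the gas phase.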